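The bonds to make and break can be read straight off the drawing, `COC(=O)c1ccc([S@@:8](=[O:6])[S:5][CH3:9])cc1>>COC(=O)c1ccc([S:8][OH:6])cc1.[S:5]=[CH2:9]`: H9-O6 forms, and H9-C9 and S5-S8 break. C9-S5 rises to a double bond, and S8-O6 drops to a single bond.

As drawn, from left to right, this step is a syn elimination of a thiosulfinate over five centres, giving a thiocarbonyl compound and a sulfenic acid.

Looking at this as I would at any scheme, I follow the atoms. H9 starts on the methyl carbon C9 and ends on O6, the oxygen attached to S8. S8 keeps the benzene ring with its ester group, and S5 departs with C9 as the small thiocarbonyl molecule.

That leaves the questions a chemist at the planning stage asks. How high is the barrier, and how much energy separates the two sides? And how far do those figures differ from one level of theory to the next?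

The saddle point and the minima on both sides were optimised at B3LYP-D3(BJ)/def2-SVP, and each other level below is a single point on those structures. The level is B3LYP-D3(BJ)/def2-SVP in the gas phase and the energies are given in electronic energy, unless something else is named; a barrier is counted from the reactant at its lowest located minimum. The starting figure is a barrier of 17.9 kcal/mol in electronic energy above the reactant at its lowest located minimum at B3LYP-D3(BJ)/def2-SVP in the gas phase. Its partner for the two sides is a reaction energy of 19.7 kcal/mol in electronic energy between the separate, relaxed molecules of the two sides at B3LYP-D3(BJ)/def2-SVP in the gas phase.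

Staying with the same basis set, the calculation has a barrier of 17.0 kcal/mol in electronic energy above the reactant at its lowest located minimum at B3LYP/def2-SVP//B3LYP-D3(BJ)/def2-SVP in the gas phase. For the two sides it has a reaction energy of 12.8 kcal/mol in electronic energy between the separate, relaxed molecules of the two sides at B3LYP/def2-SVP//B3LYP-D3(BJ)/def2-SVP in the gas phase. Going from B3LYP-D3(BJ)/def2-SVP to B3LYP/def2-SVP//B3LYP-D3(BJ)/def2-SVP, in electronic energy in the gas phase, moves the barrier, counted from the reactant at its lowest located minimum, by 0.9 kcal/mol, which counts as about the same.

A different functional and a different basis set come next, with a barrier of 23.3 kcal/mol in electronic energy above the reactant at its lowest located minimum at M06-2X/6-31G(d)//B3LYP-D3(BJ)/def2-SVP in the gas phase. The two sides then stand at a reaction energy of 18.3 kcal/mol in electronic energy between the separate, relaxed molecules of the two sides at M06-2X/6-31G(d)//B3LYP-D3(BJ)/def2-SVP in the gas phase. Going from B3LYP-D3(BJ)/def2-SVP to M06-2X/6-31G(d)//B3LYP-D3(BJ)/def2-SVP, in electronic energy in the gas phase, raises the barrier, counted from the reactant at its lowest located minimum, by 5.4 kcal/mol.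

Back with the basis set of the starting level, a further functional brings a barrier of 21.3 kcal/mol in electronic energy above the reactant at its lowest located minimum at ωB97X-D/def2-SVP//B3LYP-D3(BJ)/def2-SVP in the gas phase. With it goes a reaction energy of 16.6 kcal/mol in electronic energy between the separate, relaxed molecules of the two sides at ωB97X-D/def2-SVP//B3LYP-D3(BJ)/def2-SVP in the gas phase. Going from B3LYP-D3(BJ)/def2-SVP to ωB97X-D/def2-SVP//B3LYP-D3(BJ)/def2-SVP, in electronic energy in the gas phase, raises the barrier, counted from the reactant at its lowest located minimum, by 3.4 kcal/mol.

The final level puts that functional on a new basis set, with a barrier of 30.1 kcal/mol in electronic energy above the reactant at its lowest located minimum at ωB97X-D/def2-TZVP//B3LYP-D3(BJ)/def2-SVP in the gas phase. The matching figure for the two sides is a reaction energy of 26.2 kcal/mol in electronic energy between the separate, relaxed molecules of the two sides at ωB97X-D/def2-TZVP//B3LYP-D3(BJ)/def2-SVP in the gas phase. Going from B3LYP-D3(BJ)/def2-SVP to ωB97X-D/def2-TZVP//B3LYP-D3(BJ)/def2-SVP, in electronic energy in the gas phase, raises the barrier, counted from the reactant at its lowest located minimum, by 12.2 kcal/mol.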